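`CS[C:7](=[S:9])[O:4][CH2:8][CH2:2]C(C)(C)C>>CS[C:7]([SH:9])=[O:4].CC(C)(C)[CH:2]=[CH2:8]`

`CS[C:7](=[S:9])[O:4][C@H:8]1CCC[CH2:2]1>>CS[C:7]([SH:9])=[O:4].C1C[CH:8]=[CH:2]C1`

Read from left to right, both reactions drawn here are of one class: each is a Chugaev elimination.

The single change between the two structures is the group on O4: the 3,3-dimethylbutyl member carries an open chain there, the cyclopentyl member a saturated five-membered carbon ring. The remainder of each reactant is the same. C7 bears a methylthio group, a double bond to S9 and a single bond to O4. Each reactant is a xanthate ester. In both reactions H2-S9 forms, while H2-C2 and C8-O4 break. C2-C8 rises to a double bond, O4-C7 rises to a double bond, and C7-S9 drops to a single bond. The changed group sits directly on O4, an atom that loses a bond, and it contains both C8 and C2. In the 3,3-dimethylbutyl member, C8 is a methylene carbon, and C2 is a methylene carbon bearing a tert-butyl group. In the cyclopentyl member, C8 and C2 are neighbouring ring carbons, also linked through three methylene groups. Both reactions give one sulfur compound, in which C7 carries the methylthio group, S9 with the former H2 on it, and a double bond to O4. The other product is an alkene: cyclopentene from the cyclopentyl member, and from the 3,3-dimethylbutyl member a terminal alkene with the tert-butyl group on C2.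

Both media use one set of geometries, optimised in the gas phase; gaps of 1.0 kcal/mol or less are left uncalled; the zero of both barriers is the reactant at its lowest located minimum; the numbers compared are electronic energies at B3LYP-D3(BJ)/def2-SVP. In the gas phase, the 3,3-dimethylbutyl member has a barrier of 39.9 kcal/mol and the cyclopentyl member one of 29.6 kcal/mol; between the two lies a gap of 10.3 kcal/mol, the cyclopentyl member being the lower. The 3,3-dimethylbutyl member comes to a barrier of 38.7 kcal/mol in a conductor-like polarizable continuum model of toluene, the cyclopentyl member to one of 28.2 kcal/mol, a gap of 10.5 kcal/mol with the cyclopentyl member as the lower. Going from the gas phase to the conductor-like model of toluene, the barrier of the 3,3-dimethylbutyl member moves by -1.2 kcal/mol, that of the cyclopentyl member by -1.4 kcal/mol; taken as the cyclopentyl member's barrier less the 3,3-dimethylbutyl member's, the gap is -10.3 kcal/mol in the gas phase and -10.5 kcal/mol in the conductor-like model of toluene, a move of 0.2 kcal/mol. With 75 pairs of 92 reactions of this class counted, a single barrier moves by a median of 0.8 kcal/mol, the gap of a pair by a median of 0.3 kcal/mol, signs left aside; eight of ten gaps stay within 0.6 kcal/mol; 56 of the pairs have a gap that is called in the gas phase: in the conductor-like model of toluene the order is kept in 51 of these, turned round in none and too close to call in 5; this pair is one of those counted. For a further pair of this class, the gap in the gas phase carries over to the conductor-like model of toluene as it is, within 0.6 kcal/mol in eight cases of ten; against a gap's 0.3 kcal/mol, a barrier's own median move is 0.8 kcal/mol: twice as much or more; what is counted is what the change of medium does to a pair's gap, not the error of the continuum model. The gap of this pair moves by 0.2 kcal/mol, which lies within the 0.6 kcal/mol that covers eight cases of ten; the order of the two holds, with the cyclopentyl member the lower in the gas phase as in the conductor-like model of toluene.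

How often such an estimate holds was counted on some computed cases of the class; for further cases it may hold less often.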